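How does this sulfine add to the alkene, and what do I allow for on the barrier of a next step of this kind?

Start with the step as drawn, and look at what sits on the reacting atoms: `CC(C)/[CH:4]=[S+:9]/[O-:7].Fc1cccc([CH:5]=[CH2:1])c1>>CC(C)[C@@H:4]1[S:9][O:7][CH2:1][C@@H:5]1c1cccc(F)c1`. As drawn, from left to right, this step is a 1,3-dipolar cycloaddition of a sulfine (a thiocarbonyl oxide) to an alkene.

In the sulfine `CC(C)/[CH:4]=[S+:9]/[O-:7]`, C4 carries an isopropyl group and one hydrogen, and it is double-bonded to S9. S9 carries a formal positive charge and is bonded to O7, which carries a formal negative charge. As drawn, the isopropyl group and O7 stand on opposite sides of the C4-S9 double bond. In the alkene `Fc1cccc([CH:5]=[CH2:1])c1`, C5 carries one hydrogen and a benzene ring with a fluorine meta to the point of attachment. C1 is a methylene end, with two hydrogens.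

Now pair the ends. C4 meets C5, and the new bond C4-C5 forms. O7 meets C1, and the new bond O7-C1 forms. The C4-S9 double bond drops to a single bond, and the C5-C1 double bond drops to a single bond. At the saddle point the reacting atoms form a ring of five, and the transition state is endo.

The product `CC(C)[C@@H:4]1[S:9][O:7][CH2:1][C@@H:5]1c1cccc(F)c1` is neutral and holds a new ring of five atoms, with S9 and O7 as neighbours in it. C4 now bears the isopropyl group, the adjacent C5 bears the fluorophenyl ring, and C1 is a ring methylene joined to O7. The product is drawn with a defined configuration at C4 and at C5.

Electronic energies in the gas phase, barriers from the separated molecules; both levels on geometries from B3LYP-D3(BJ)/def2-SVP. The barrier of this step: 16.3 kcal/mol at M06-2X/def2-TZVP; 16.7 kcal/mol at ωB97M-V/def2-TZVP; the move, +0.4 kcal/mol. The class's own record, 423 steps computed alike: a median move of +0.3 kcal/mol, eight of ten from -0.3 kcal/mol to +0.8 kcal/mol: this step lies inside that span. The class's median move, +0.3 kcal/mol, is small: what counts on a next step of this class computed alike is the allowance: the barrier at M06-2X/def2-TZVP with the median added came within 0.6 kcal/mol of the barrier at ωB97M-V/def2-TZVP in eight of ten or more of these steps. For this step too the sum came within the allowance: 16.6 kcal/mol, 0.1 kcal/mol from its barrier at ωB97M-V/def2-TZVP.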